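`CC[c:7]1[c:8](n2CCN(c2n1)c1c(cc(C)cc1C)C)[C:2](=[O:5])[N:6]([CH2:3][CH2:1]C1CC1)[CH2:4]C`
`c1([CH2:15][N:12]([CH2:11][CH2:14]C2CCN(Cc3ccccc3)CC2)[C:13]([c:10]2ccccc2)=[O:9])ccccc1`

The part that moves is the bond from a carbonyl carbon to its nitrogen: C2-N6 in `CC[c:7]1[c:8](n2CCN(c2n1)c1c(cc(C)cc1C)C)[C:2](=[O:5])[N:6]([CH2:3][CH2:1]C1CC1)[CH2:4]C`, molecule A, and C13-N12 in `c1([CH2:15][N:12]([CH2:11][CH2:14]C2CCN(Cc3ccccc3)CC2)[C:13]([c:10]2ccccc2)=[O:9])ccccc1`, molecule B. Each shows a turn around the carbon-nitrogen bond in a tertiary amide. The drawings share this core: in each, the carbonyl carbon is bonded to oxygen, to nitrogen and to a carbon of an aromatic ring, and the nitrogen carries a pair of chains, each attached through a methylene group. Behind both geometries and energies stands OrbMol v2, a neural network potential. The surroundings of the axis differ. In molecule A, C2 sits on C8, a carbon of an imidazole ring fused to a saturated ring; C8 has a ring nitrogen on one side and C7, which bears an ethyl group, on the other. On N6 stand an ethyl group, through C4, and a cyclopropylethyl group, through C3. In molecule B, C13 sits on C10 of a phenyl ring whose neighbouring ring carbons carry only hydrogen. N12 holds a benzyl group through C15 and, through C11, an ethyl chain ending at a piperidine ring with a benzyl group on its nitrogen. For each molecule the answer must give the climb, the fate of the chains and the motion of the neighbouring bonds.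

Values are gas-phase electronic energy, measured from the starting minimum. The passage over the top needs a barrier of 11.1 kcal/mol for molecule A. Each barrier comes from one starting conformer only. The end of molecule A lies at 0.6 kcal/mol against the start, which counts as level. Now follow the chains on the nitrogen. At the start C3 of molecule A stands on the side of O5, and at the end C4 does. The torsion angle O5-C2-N6-C4 of molecule A reads 60° in the transition structure, against about 155° at the start and about 10° at the end. The torsion O5-C2-N6-C3 of molecule A reads -70° at the transition state, against about -10° at the start and about -155° at the end. At the transition state both groups on N6 of molecule A lean toward O5, one on each face of the carbonyl plane. The axis and its atoms come next. At the start C2-N6 of molecule A is 1.37 Å, at the transition state 1.43 Å, at the end 1.36 Å. The sum of the three bond angles at N6 of molecule A is 358° at the start, about 340° at the transition state and 358° at the end. At the start C2-O5 of molecule A is 1.23 Å, at the transition state 1.22 Å, at the end 1.23 Å. Neighbouring bonds join in. C8-C2 of molecule A turns as well on the way. At the start the twist about C8-C2 (zero when flat) of molecule A is about 50°, at the saddle point about 0°, at the end about 45°. A turn about N6-C3 of molecule A comes with the motion. The dihedral angle C2-N6-C3-C1 of molecule A moves from about -105° through -68° at the saddle to about 40°. That completes the account of the first drawing. The potential aims to copy ωB97M-V in def2-TZVPD.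

The second drawing goes through the same stages. Here the path involves a climb of 18.7 kcal/mol to the saddle point for molecule B. The step of molecule B ends 2.6 kcal/mol above its start. At the start C15 of molecule B stands on the side of O9, and at the end C11 does. C13-N12 of molecule B reads 1.43 Å at the saddle point, against 1.36 Å at the start and 1.36 Å at the end. The surroundings of the axis take part here too. C13-C10 of molecule B turns as well on the way. The group joined through C11-C14 of molecule B turns as well. A word on the paths themselves belongs here. Each molecule has a single computed saddle point here, and others may exist. Which of the pair climbs further? The barrier of molecule B is 7.6 kcal/mol higher than that of molecule A. The ring on the carbonyl carbon and the chains on the nitrogen all change from the first drawing to the second. These are different molecules, so a gap in barrier need not come from the axis alone.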